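Groups on the reacting atoms, from the reaction as drawn, `C[C@@:7]1(Oc2ccccc2)[CH:3]=[CH:8][O:1]1>>C/[C:7](Oc1ccccc1)=[CH:3]\[CH:8]=[O:1]`: C7 carries a methyl group and a phenoxy group, C3 and C8 carry one hydrogen each, and O1 carries nothing beyond its two ring bonds. As drawn, from left to right, this step is a four-electron ring opening of a 2H-oxete.

The reactant has a four-membered ring of three carbons and one oxygen. Going round it, C7 is the saturated ring carbon, with four single bonds: to the methyl carbon, the phenoxy oxygen, C3 and O1. That gives C7 two oxygens, and four different neighbours, which makes it the one stereocentre of the reactant. C3 and C8 are the two alkene carbons, joined by the ring's one double bond, and O1 links C8 back to C7.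

One bond breaks, O1-C7, and the ring opens. No atom gains a new neighbour: the hydrogens, the methyl group and the phenoxy group all stay on the atoms that carry them in the reactant, and the phenyl ring takes no part, since the four changing bonds all lie among O1, C3, C7 and C8. The product is an open chain with two new double bonds. O1-C8 rises to a double bond, and C8 is now an aldehyde carbon bearing its hydrogen. C3-C7 rises to a double bond, and C7 is now an alkene carbon bearing the methyl group and the phenoxy group. C8-C3 drops to a single bond, the link between the aldehyde and the alkene. The product has no stereocentre. As drawn, the methyl group and C8 stand on the same side of the C3-C7 double bond, with the phenoxy group opposite C8.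

In this class one molecule passes through the saddle point; level, geometries and harmonic frequencies: B3LYP-D3(BJ)/def2-SVP, gas phase; both barriers count from the reactant at its lowest located minimum. Added here is the change in zero-point energy, the energy that a molecule's vibrations keep even at absolute zero. This reaction's barrier: 11.1 kcal/mol in electronic energy, 10.1 kcal/mol with zero-point energy; the correction is -1.0 kcal/mol. 212 reactions of the class are counted: their median correction is -1.8 kcal/mol, and four of five run from -2.0 kcal/mol to -1.3 kcal/mol. What to try on a further reaction of the class: take off 1.8 kcal/mol, allow a margin of 0.5 kcal/mol; at least four cases in five stayed inside that. 11.1 kcal/mol less 1.8 kcal/mol leaves 9.3 kcal/mol; computed: 10.1 kcal/mol; the gap, 0.8 kcal/mol, lies outside the margin.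

How often such an estimate holds was counted on some computed cases of the class; for further cases it may hold less often.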